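Take this step with me: `O=[CH:3][CH2:1][CH:2]1CC1>>C1C[C:2]1=[CH2:1].O=[CH2:3]`. What sits on the reacting atoms? The one reactant is cyclopropylacetaldehyde, `O=[CH:3][CH2:1][CH:2]1CC1`. C3 is the carbon of its aldehyde group, double-bonded to oxygen and bearing one hydrogen of its own. C2 is a carbon of the three-membered ring and carries H2, and the other two ring atoms are methylene carbons. C1 is the methylene carbon that joins C3 to C2. A carbon-hydrogen bond forms, a carbon-carbon bond breaks, a carbon-hydrogen bond breaks and a carbon-carbon single bond becomes a double bond: this step and the other members of its class, steps that start from one molecule, taken from two public data sets and computed anew, share this pattern of bonds. In the steps of one class the same bonds change and the same ones share an atom; the members have at most 10 non-hydrogen atoms.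

Which bonds change between these named atoms? C2-H2 breaks, and H2 finds its new partner in C3, where the new bond C3-H2 forms. C3-C1 breaks as well, and this parts the aldehyde carbon from the rest of the chain. At the saddle point C3, C1, C2 and H2 form a ring of four atoms. And what comes out? You get two molecules. In methylenecyclopropane, `[CH2:1]=[C:2]1CC1`, C1-C2 rises to a double bond: C1 is a methylene end, and C2 bears no hydrogen. Formaldehyde, `[CH2:3]=O`, is built on C3, which bears its oxygen and two hydrogens, one of them the former H2.

Both barriers are electronic energies in the gas phase, counted from the minimum at the reactant end of the path, on geometries from B3LYP-D3(BJ)/def2-SVP. This step's barrier is 84.3 kcal/mol at B3LYP/def2-SVP and 84.2 kcal/mol at B3LYP-D3(BJ)/def2-SVP: it moves by -0.1 kcal/mol. For that change the class's median is -0.2 kcal/mol over 309 steps computed alike; eight of ten lie between -0.6 kcal/mol and +0.3 kcal/mol; this step lies inside that span. A small median move, -0.2 kcal/mol: what counts on a next step of this class computed alike is the allowance, 0.5 kcal/mol around the barrier at B3LYP/def2-SVP with the median added: it held in eight of ten or more of these steps. Taken as it is, this step's barrier at B3LYP/def2-SVP misses the one at B3LYP-D3(BJ)/def2-SVP by 0.1 kcal/mol; once the median is added the distance is 0.1 kcal/mol (the sum: 84.1 kcal/mol): within the allowance. This step is one of the 309 steps counted.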